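Student: In `[OH:4][C@H](c1n(cc(C(NC(CC(C)C)=O)=O)c(=O)c1)CCO)c1ccccc1.n1(cc[n+:1]([C:6](C)=O)c1)C.CC(=O)[O-:7]>>C(C)(C)CC(=O)NC(c1c(cc([C@H](c2ccccc2)[O:4][C:6](C)=O)n(c1)CCO)=O)=O.[OH:7]C(C)=O.[n:1]1ccn(C)c1`, what is the acetate doing while the acetyl group changes partners?

Tutor: At the transition state, which atom holds H4, and which atom holds C6? Let us read the drawn structures patiently and come to that question with care.

What happens here is an acyl transfer from an acyl imidazolium ion to an alcohol, with a carboxylate taking the proton.

In the substrate, O4 is a hydroxyl oxygen carrying H4. It stands on a carbon that also bears a phenyl ring and a ring carbon next to the ring nitrogen. The substrate has a second hydroxyl group, at the tip of the two-carbon chain on that ring nitrogen, and the products show it unchanged. The side chain that holds two carbonyl groups around an amide nitrogen appears unchanged in the products too.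

In the acetyl methylimidazolium, C6 is the acetyl carbonyl carbon, bonded to N1, and the ring carries the formal positive charge. The acetate carries the formal negative charge on O7.

Which bonds change? O4-C6 forms and H4-O7 forms, while C6-N1 breaks and O4-H4 breaks. In the products, the acetyl group stands on O4 as an ester, the former H4 stands on O7 in acetic acid, and N1 belongs to a neutral methylimidazole. The drawing gives the acetate one job: O7 receives H4.

Are all these bonds changing at the one saddle point, and what lengths do they have there? Take the bonds that break: the computation gives C6-N1 measuring 1.45 Å at the reactant end of the path and O4-H4 at 1.02 Å at the start of the path. Then come lengths of 2.10 Å for O4-C6 and 1.10 Å for H4-O7 and 1.50 Å for C6-N1 and 1.36 Å for O4-H4 at the saddle point. Beside those stand O4-C6 at 1.35 Å in the path's last minimum and H4-O7 at 1.00 Å at the product end of the path.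

What bond orders go with the saddle-point lengths? GFN2-xTB yielded the bond orders, of Wiberg's kind. For the proton, the computed structure has H4-O7 with a bond order of 0.57 at the saddle, beside O4-H4 with a bond order of 0.27. For C6, it has C6-N1 with a bond order of 0.86, beside O4-C6 with a bond order of 0.27.

What is the barrier, and where does the step finish in energy? Energies are gas-phase electronic energy, counted from the minimum at the start of the path; at the start of the path the molecules form one complex. Behind both energies and geometries stands OrbMol v2, a neural network potential. The potential mimics ωB97M-V/def2-TZVPD. Each electronic energy carries a correction from a small network trained on like steps at the potential's target DFT level. The calculation places this step at a 12.3 kcal/mol barrier. For the whole step, it arrives at an energy of reaction of -25.5 kcal/mol between the two end minima, where the products stay together as one complex. One conformer and arrangement of the partners was followed, and a lower one may exist. Electronic energies include no zero-point energy, while a hydrogen moves in this step. A hydrogen bond that is not drawn joins the former H4 to N1 at the end. At the end of this path the imidazole has left the carbon; a shallow tetrahedral adduct on the way is not ruled out at the reference level.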